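`CC(C)(C)[C:1]#[N+:8][N-:5]C.Cl[C:4]#[CH:6]`

Five atoms make up the ring in which the bonds change at the saddle point: C1, N8 and N5 from one molecule, C4 and C6 from the other. The reaction as drawn is `CC(C)(C)[C:1]#[N+:8][N-:5]C.Cl[C:4]#[CH:6]>>CC(C)(C)[c:1]1[n:8][n:5](C)[c:4](Cl)[cH:6]1`. The step drawn here, read from left to right, is a 1,3-dipolar cycloaddition of a nitrile imine to an alkyne.

I start with the left-hand molecule, `C[N-:5][N+:8]#[C:1]C(C)(C)C`, a chain of three atoms. C1 carries a tert-butyl group and is drawn with a triple bond to N8. N8 bears the formal positive charge and has no substituent. It is bonded to N5, which bears the formal negative charge and a methyl group. The partner, `[CH:6]#[C:4]Cl`, is chloroacetylene: C4 carries the chlorine, C6 carries the hydrogen, and a triple bond joins the two carbons.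

The labels show how the ends of the two molecules pair up. The tert-butyl carbon C1 meets the hydrogen-bearing carbon C6, and C1-C6 forms as a new carbon-carbon bond. The methyl-bearing nitrogen N5 meets the chlorine-bearing carbon C4, and N5-C4 forms as a new carbon-nitrogen bond. Two bonds form and none breaks, and no group leaves either molecule.

The product, `C[n:5]1[n:8][c:1](C(C)(C)C)[cH:6][c:4]1Cl`, is a neutral pyrazole, a closed five-membered ring with its two nitrogens side by side. In its Kekulé drawing, C1-N8 drops from a triple bond to a double bond, and C6-C4 does the same. The formal charges on N8 and N5 are gone. The chlorine now stands on the ring carbon next to the methyl-bearing nitrogen, and the tert-butyl group stands on the ring carbon next to the bare nitrogen.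

Counted from the separated molecules; in this class two molecules meet at the saddle point; all at B3LYP-D3(BJ)/def2-SVP, geometries and harmonic frequencies too, as ideal gases at 298.15 K and 1 atm each. The Gibbs free energy of activation is the electronic barrier plus the changes in zero-point energy and thermal enthalpy, plus the entropy term, which is minus the temperature times the change in entropy. This reaction's barrier: 3.1 kcal/mol in electronic energy, 14.9 kcal/mol in free energy; the correction is +11.8 kcal/mol. The entropy term alone comes to +11.7 kcal/mol: at the saddle point two molecules move as one unit, and free motion has turned into vibration. Over 108 counted reactions of the class: a median of +12.3 kcal/mol, +11.3 kcal/mol to +13.9 kcal/mol for four in five; here it lies inside that range. Among these reactions a correction of +12.3 kcal/mol brought the electronic barrier to the one in free energy, within a margin of 1.6 kcal/mol, in at least four cases in five. For this reaction the sum is 15.4 kcal/mol, the computed barrier 14.9 kcal/mol: a gap of 0.5 kcal/mol, inside the margin.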